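At the reactant end of the path stand two molecules, the nitrone `C/[N+:4]([O-:9])=[CH:8]/C#N` and the imine `CC/[CH:5]=[N:2]/C`. The step as drawn joins them: `C/[N+:4]([O-:9])=[CH:8]/C#N.CC/[CH:5]=[N:2]/C>>CC[C@H:5]1[O:9][N:4](C)[C@H:8](C#N)[N:2]1C`. As drawn, from left to right, this step is a 1,3-dipolar cycloaddition of a nitrone to an imine.

The structures carry a good deal of the case. In the nitrone, N4 bears the formal positive charge and a methyl group, and it is bonded to O9, which bears the formal negative charge. N4 is also doubly bonded to C8, and C8 carries the cyano group. In the imine, C5 carries the ethyl group and is doubly bonded to N2, which bears a methyl group.

The drawing pairs the ends of the two molecules: C8 meets N2, and O9 meets C5. Two bonds form, C8-N2 and O9-C5. C8-N4 drops to a single bond, and N2-C5 drops to a single bond. The molecule on the right holds a ring of five atoms and carries no formal charges. In that ring C5 stands between O9 and N2, and C8 stands between N4 and N2. The cyano group stays on C8, the ethyl group stays on C5, and each nitrogen keeps its methyl group.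

Throughout, bond orders are Wiberg bond orders in the IAO basis. Unless the sentence names something else, read every energy as electronic energy at B3LYP-D3(BJ)/def2-SVP in the gas phase and every barrier as measured from the complex of the two partners.

Along the path, attention goes to C8-N2 and O9-C5, the two bonds that form. The point at 2% of the stretch of the path in which the bonds change has an electronic energy at B3LYP-D3(BJ)/def2-SVP in the gas phase of 11.2 kcal/mol above the complex of the two partners, with 2.71 Å for C8-N2 (bond order 0.04), 2.43 Å for O9-C5 (0.07).

The transition state on this path is endo, with the ethyl group on C5 pointing to the side of the dipole's middle atom, N4, and its reacting atoms form a ring of five atoms. Where does the transition state lie? 55% of the stretch of the path in which the bonds change lies before the transition state. What are the lengths and bond orders of C8-N2 and O9-C5 at that place? The point at 55% of the stretch of the path in which the bonds change has an electronic energy at B3LYP-D3(BJ)/def2-SVP in the gas phase of 26.8 kcal/mol above the complex of the two partners, with 2.12 Å for C8-N2 (bond order 0.38), 1.91 Å for O9-C5 (0.47).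

How high is the barrier of the step? The calculation finds a 26.8 kcal/mol barrier at B3LYP-D3(BJ)/def2-SVP in the gas phase, in electronic energy, above the complex of the two partners, beside a 27.2 kcal/mol barrier at ωB97M-V/def2-TZVP//B3LYP-D3(BJ)/def2-SVP in the gas phase, in electronic energy, above the complex of the two partners. How far have the forming bonds come at the transition state? Early or late is judged here by the bond orders: on average the two forming bonds have come 44% of their way at the transition state (early under 40%, late over 60%), which makes it central; the place on the way, in per cent of the stretch, is a second measure. The path has a single stage.

The bonds to read here are C8-N2 and O9-C5. The point at 100% of the stretch of the path in which the bonds change has an electronic energy at B3LYP-D3(BJ)/def2-SVP in the gas phase of 1.3 kcal/mol below the complex of the two partners, with 1.57 Å for C8-N2 (bond order 0.90), 1.48 Å for O9-C5 (0.90). The path goes on beyond the point at 100% of that stretch: the energy there is still 7.0 kcal/mol above the minimum at the product end of the path. The calculation gives a reaction energy of -8.3 kcal/mol at B3LYP-D3(BJ)/def2-SVP in the gas phase, in electronic energy, between the minima at the two ends of the path. This step's reaction energy is better taken from ωB97M-V/def2-TZVP, which on the same geometries gives -16.9 kcal/mol.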